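The molecule, as drawn, is a short chain: a methyl-bearing enediol whose inner alkene carbon carries a hydroxyl group and is joined to an amino-substituted methine carbon, which in turn is bonded to a formally anionic carbon doubly bonded to a cationic nitrogen. The labelled step is `C/C(O)=[C:7](/O)[CH:2](N)[C-:1]=[NH2+:4]>>C/C(O)=[C:7](O)\[C:1]([NH2:4])=[CH:2]/N`. In it C7-C1 forms and C7-C2 breaks, so the enediol group passes from one carbon to its neighbour.

Reactant end of the path, transition state, product end: in that order, the labelled atoms' IAO charges, at B3LYP-D3(BJ)/def2-SVP, in e: N4 -0.30, -0.50, -0.51; C1 -0.14, -0.23, 0.01; C7 0.07, 0.13, 0.06; C2 -0.02, 0.02, -0.10.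

N4 is the terminal nitrogen, drawn with a positive formal charge in the reactant and as a plain amino group in the product. In the calculation, among the labelled atoms N4 has become more negative by 0.20 e on the way to the transition state, more than any other. N4 is bonded to C1, which places it next to the forming bond C7-C1.

Summed without regard to sign, the charge on the labelled atoms is larger at the transition state than at either end of the path.

Again reactant end, transition state, product end of the path: the Wiberg orders (IAO basis, at B3LYP-D3(BJ)/def2-SVP) of the bonds that change: C7-C1 0.02, 0.79, 1.07; C7-C2 0.98, 0.62, 0.01; C1-N4 1.70, 1.10, 1.07; C1-C2 1.01, 1.13, 1.65.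

C7 is the hydroxyl-bearing alkene carbon of the enediol; C2 is the methine carbon it leaves, and C1 is the neighbouring carbon that receives it. These three carbons make up the three-membered ring of the transition state, with the C1-N4 bond lying outside that ring. By the computed bond orders, of the bonds that form or break, C7-C1, which forms, has come furthest at the transition state, 73% of its change in bond order, and C7-C2, which breaks, least, 37%.

C7-C2 makes up 78% of the stretching of the two forming and breaking bonds in the transition state's imaginary mode (138i cm-1): the largest share.

For the passage of the enediol group from C2 to C1, the calculation finds a 21.8 kcal/mol barrier in electronic energy above the minimum at the reactant end of the path at ωB97M-V/def2-TZVP//B3LYP-D3(BJ)/def2-SVP in the gas phase.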